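Let us put the step on the board and look at it together: `[C:9]([O:7][c:3]1[cH:5]c(O)nc2n(nc(-c3ccccc3)c12)-c1ccc(cc1)S(=O)(N)=O)(C)([CH:6]=[CH2:8])C>>c1(ccc(S(=O)(=O)N)cc1)-n1c2c([C:3]([C@@H:5]([CH2:8][CH:6]=[C:9](C)C)C(=N2)O)=[O:7])c(n1)-c1ccccc1`.

The forecaster reasoned that the two methyl groups on C9 should weaken the C9-O7 bond. It reasoned that positive character at that end of the allyl fragment should be well stabilised, and it expected this to make the barrier smaller.

In kind, the step is a Claisen rearrangement of an allyl aryl ether.

Let us read the drawing ourselves. In the reactant O7 joins the ring carbon C3 to C9, and C9 carries two methyl groups and the vinyl group of C6 and C8. C5 is the ring carbon next to C3, with one hydrogen. In the product C8 is bonded to C5, O7 is a carbonyl oxygen on C3, and the double bond lies between C6 and C9. As drawn, C8-C5 forms and C9-O7 breaks.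

We go on with the forecaster's reasoning. The forecaster judged that the hydroxyl-bearing neighbour and the ether oxygen should make C5 an electron-rich, enol-like carbon. It expected C5 to be a good nucleophile toward C8. It assumed that this ring should cost less to take out of its conjugated state than a benzene ring would. For the transition state the forecaster pictured an allyl fragment like an allyl cation above an oxide-like ring. It expected the C9-O7 bond to stretch beyond the value for a plain allyl group because of the stabilised tertiary centre. It expected the forming C8-C5 bond to be similarly long, since bond formation should come after an easy, early cleavage. The forecaster thought that the nucleophilic C5 should keep that distance from growing much beyond this.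

Now we turn to the calculation. Behind both geometries and energies stands OrbMol v2, which is a neural network potential. Counting starts at the starting minimum, in gas-phase electronic energy.

How high is the climb? The step has a barrier that comes to 26.7 kcal/mol. The blind guess of 28.0 kcal/mol for the barrier lay 1.3 kcal/mol too high. Next to it on the board we write a reaction energy that comes to -3.3 kcal/mol from start to end of the path. The path was followed from one starting conformer.

Now the saddle point itself, with a word on the scale: GFN2-xTB yielded the Wiberg bond orders. Around the ring carbon C3 we find a bond order of 1.23 for C3-C5 at the saddle point and a bond order of 1.45 for O7-C3. The allyl carbons show a bond order of 1.36 for C6-C9 and a bond order of 1.54 for C8-C6.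

Take the bond that breaks, which comes with a bond order of 0.27 for C9-O7. On the board we set a C9-O7 distance of 1.47 Å at the start of the path beside C9-O7 measuring 2.11 Å in the transition structure. The guess of 2.40 Å for C9-O7 came out 0.29 Å too long.

Now the bond that forms, which comes with a bond order of 0.29 for C8-C5. Here we write a C8-C5 distance of 1.57 Å at the path's product end and beside it a C8-C5 distance of 2.26 Å in the transition structure. The guess of 2.45 Å for C8-C5 proved 0.19 Å too long. The potential approximates ωB97M-V in def2-TZVPD. To match DFT on like steps, the energy of the saddle point was lowered by three tenths of a kcal/mol.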